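The reactant `OC[C@@H:6]([CH2:8][CH:3]=[CH2:4])[CH:7]=[CH2:1]` is a chain of six reacting carbons with two terminal vinyl ends. C6 is the only stereocentre and the only branching point: it carries a hydroxymethyl group, the vinyl unit C7 and C1, and the methylene C8, which in turn is joined to the second vinyl unit, C3 and C4. The hydroxyl oxygen is one carbon removed from C6 and takes no part in the bond changes. In the product `OC/[CH:6]=[CH:7]\[CH2:1][CH2:4][CH:3]=[CH2:8]` the hydroxymethyl group sits on an internal double bond, and C8 has become a terminal alkene carbon. Reading one structure against the other, C4-C1 forms between the two vinyl termini and C8-C6 breaks between the two allylic carbons. C3-C8 rises to a double bond and C6-C7 rises to a double bond, while C4-C3 drops to a single bond and C7-C1 drops to a single bond. The six reacting atoms make up a ring of six at the transition state, and its shape is a boat.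

From the structures one would expect a single pericyclic event through one cyclic saddle point, without an intermediate. The forecaster reasoned that the boat arrangement would cost extra energy against the chair alternative, and it reasoned that the barrier should therefore be that of a demanding thermal rearrangement. The forecaster thought that the alkyl-type substituent on C6 would stabilise allylic character growing at that carbon as its bond to C8 lengthens, so that the breaking of C8-C6 should run before the making of C4-C1. The forecaster judged that exchanging a terminal alkene for an internal one would tilt the energy balance only mildly, so the saddle point was expected to stay in the middle of the path.

Two conventions are needed for following the path. For the energies, what follows is electronic energy at B3LYP-D3(BJ)/def2-SVP in the gas phase wherever nothing else is named, with each barrier counted from the minimum at the reactant end of the path. For the bonds, by bond order is meant the Wiberg bond order in the IAO basis, by charge the IAO charge.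

The place to look is the pair of carbon-carbon contacts that close the ring on either side, C4-C1 and C8-C6. On the way up from the reactant end, at 50% of the stretch of the path in which the bonds change the electronic energy at B3LYP-D3(BJ)/def2-SVP in the gas phase is 40.2 kcal/mol above the minimum at the reactant end of the path, with C4-C1 at 2.25 Å (bond order 0.38), C8-C6 at 2.26 Å (0.37). This is also where the top of the profile is located: the transition state comes at 50% of the stretch of the path in which the bonds change. On the location of the saddle point, the blind forecast that the transition state would be central holds: judged by how far the bond changes have come, the transition state is central.

The height of that top is a barrier in electronic energy above the minimum at the reactant end of the path at B3LYP-D3(BJ)/def2-SVP in the gas phase that comes to 40.2 kcal/mol. A single-point energy on the same geometry yields a barrier in electronic energy above the minimum at the reactant end of the path at ωB97M-V/def2-TZVP//B3LYP-D3(BJ)/def2-SVP in the gas phase that comes to 47.8 kcal/mol. Regarding the height, the blind forecast of 41.0 kcal/mol for the barrier in electronic energy above the minimum at the reactant end of the path at B3LYP-D3(BJ)/def2-SVP in the gas phase came out 0.8 kcal/mol too high, which counts as a hit.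

Next comes the question of the sequence of the two sigma bonds. The blind forecast that C8-C6 would change before C4-C1 along the path has the numbers leaning in its favour: the bond orders at the transition state put the breaking of C8-C6 ahead, though the lead is not large enough on every measure for a firm call.

What remains to inspect is the product end, where C1 and C4 are closing to a normal single-bond contact and C6 and C8 have separated. There, at 97% of the stretch of the path in which the bonds change the electronic energy at B3LYP-D3(BJ)/def2-SVP in the gas phase is 18.6 kcal/mol above the minimum at the reactant end of the path, with C4-C1 at 1.69 Å (bond order 0.90), C8-C6 at 2.67 Å (0.03). As to the profile as a whole, the blind forecast that the path would run in one stage holds: the path runs in one stage.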